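`COC(=O)[C@:2]12[C@@H](C(F)(F)F)[C@H](C)[C@H:7]([CH:8]=[CH:3]1)[O:1][C:5]2=O`

Two bridgehead carbons of the reactant, C2 and C7, hold the reacting bonds. C2 carries a methyl ester group, and the ring carbon next to it carries a trifluoromethyl group. C7 carries one hydrogen, and the ring carbon next to it carries a methyl group. A lactone bridge links the two bridgeheads: its carbonyl carbon C5 is bonded to C2, and its ring oxygen O1 is bonded to C7. A second bridge consists of C3 and C8, joined by a carbon-carbon double bond, and each of these two carbons bears one hydrogen. The step, in labelled structures, is `COC(=O)[C@:2]12[C@@H](C(F)(F)F)[C@H](C)[C@H:7]([CH:8]=[CH:3]1)[O:1][C:5]2=O>>COC(=O)[C:2]1=[CH:3][CH:8]=[CH:7][C@@H](C)[C@@H]1C(F)(F)F.O=[C:5]=[O:1]`. The step drawn here, read from left to right, is a retro-Diels-Alder loss of carbon dioxide from the bicyclic adduct of a 2-pyrone and an alkene.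

The product side holds two molecules: a cyclohexadiene with one six-membered carbon ring, `COC(=O)[C:2]1=[CH:3][CH:8]=[CH:7][C@@H](C)[C@@H]1C(F)(F)F`, and carbon dioxide, `O=[C:5]=[O:1]`. C2-C5 breaks and C7-O1 breaks, so the lactone bridge leaves the ring as carbon dioxide. No new bond joins two atoms that were unbonded on the reactant side. O1-C5 rises to a double bond, and C5 ends with a double bond to each of its two oxygens. In the ring, C2-C3 rises to a double bond, C8-C7 rises to a double bond, and C3-C8 drops to a single bond. C2 and C7 are stereocentres in the reactant, which has four stereocentres; in the cyclohexadiene, which has two, they are the two ends of the diene.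

Energies, geometries and harmonic frequencies alike come from B3LYP-D3(BJ)/def2-SVP, gas phase; in this class one molecule becomes two; each reaction energy is the difference between the separate, relaxed molecules of the two sides: what the product side has, less what the reactant side has; each species counts as an ideal gas at 1 atm, 298.15 K. The electronic reaction energy of this step, -12.0 kcal/mol, becomes -26.9 kcal/mol in free energy: the correction amounts to -14.9 kcal/mol. One molecule ends as two, so vibration has turned into free motion: the entropy term alone comes to -13.3 kcal/mol; the remaining -1.6 kcal/mol of the correction comes from zero-point energy and thermal enthalpy. Class aside, over 8,144 computed steps in which one molecule becomes two, none larger than 24 non-hydrogen atoms, the correction has a median of -15.1 kcal/mol, and four in five lie between -17.1 kcal/mol and -13.3 kcal/mol; a step of an unknown class can go by this: take 15.1 kcal/mol off its electronic reaction energy, give or take 2.0 kcal/mol. That margin comes from the steps counted, most of which lose a small molecule, and does not hold for every class: many steps that split a molecule take off about 18 kcal/mol. -15.2 kcal/mol is the median correction of 384 counted steps of this one class; four in five of them lie from -15.6 kcal/mol to -14.8 kcal/mol; this step's own correction lies inside that range. On a further step of the class the estimate of the reaction energy in free energy is its electronic reaction energy less 15.2 kcal/mol, give or take 0.4 kcal/mol, that range's farthest reach from its median; such a margin covers the correction alone and says nothing of how accurate either reaction energy is. For this step the count of molecules alone leads to -27.1 kcal/mol, the calculation to -26.9 kcal/mol: a gap of 0.2 kcal/mol, inside the count's margin of 2.0 kcal/mol. The class's rule, worked likewise: -12.0 kcal/mol less 15.2 kcal/mol gives -27.2 kcal/mol, 0.3 kcal/mol from the computed -26.9 kcal/mol, inside the class's margin of 0.4 kcal/mol; here the coarser rule comes nearer.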